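`C=C[CH2:4][CH2:3][O:5][C:1](SC)=[S:9]>>C=C[CH:4]=[CH2:3].CS[C:1](=[O:5])[SH:9]`

`CS[C:1](=[S:9])[O:5][CH2:3][CH2:4]C(F)(F)F>>CS[C:1]([SH:9])=[O:5].FC(F)(F)[CH:4]=[CH2:3]`

The two reactions drawn here belong to one class: read from left to right, each is a Chugaev elimination.

In both reactions the working end of the molecule stays the same: a xanthate, with C1 carrying the thione sulfur S9, a methylthio group and the oxygen O5. O5 is tied to the methylene carbon C3, and next along the chain stands C4, which holds the hydrogen H4. The bond changes are shared too. H4 passes from C4 to S9: H4-S9 forms and H4-C4 breaks. C3-O5 breaks in the same step. C4-C3 rises to a double bond, O5-C1 rises to a double bond, and C1-S9 drops to a single bond. At the transition state the reacting atoms H4, S9, C1, O5, C3 and C4 form a ring of six atoms.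

The one group that changes stands on C4, the carbon that loses H4. In the but-3-enyl member it is a vinyl group. In the 3,3,3-trifluoropropyl member it is a trifluoromethyl group. Either way it is joined directly to the ring of reacting atoms and is no part of it. The but-3-enyl member gives butadiene, and the 3,3,3-trifluoropropyl member gives trifluoropropene. The other product is the same for both: C1 now double-bonded to O5, with the methylthio group and a thiol sulfur S9 bearing the former H4.

Both media use one set of geometries, optimised in the gas phase; electronic energy and the level B3LYP-D3(BJ)/def2-SVP apply to every barrier here; both members' barriers are counted from the reactant at its lowest located minimum; a gap is called only where it is larger than 1.0 kcal/mol. In the gas phase the calculation gives 38.3 kcal/mol for the but-3-enyl member and 41.1 kcal/mol for the 3,3,3-trifluoropropyl member; the gap is 2.8 kcal/mol, and the lower barrier is the but-3-enyl member's. In a conductor-like polarizable continuum model of acetonitrile the barrier is 37.3 kcal/mol for the but-3-enyl member and 40.8 kcal/mol for the 3,3,3-trifluoropropyl member; the but-3-enyl member's is the lower by 3.5 kcal/mol. The change from the gas phase to the conductor-like model of acetonitrile moves the but-3-enyl member's barrier by -1.0 kcal/mol and the 3,3,3-trifluoropropyl member's by -0.3 kcal/mol; the 3,3,3-trifluoropropyl member's barrier less the but-3-enyl member's makes a gap of +2.8 kcal/mol before the change and of +3.5 kcal/mol after, a move of 0.7 kcal/mol. Among 117 counted pairs that 137 reactions of the class form, by size, the median move is 1.6 kcal/mol for a barrier and 0.6 kcal/mol for a gap, and eight gaps of ten move by 1.4 kcal/mol or less; 85 of the pairs have a gap that is called in the gas phase: in the conductor-like model of acetonitrile the order is kept in 73 of these, turned round in none and too close to call in 12; this pair is one of those counted. As for a further pair of this class, what the gap is in the gas phase serves as the estimate in the conductor-like model of acetonitrile, and eight of ten stay within 1.4 kcal/mol of that; against a gap's 0.6 kcal/mol, a barrier's own median move is 1.6 kcal/mol: twice as much or more; these numbers leave aside how near the continuum model comes to the truth. This pair's gap moves by 0.7 kcal/mol, within the allowance of 1.4 kcal/mol; the order of the two holds, with the but-3-enyl member the lower in the gas phase as in the conductor-like model of acetonitrile.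

How often such an estimate holds was counted on some computed cases of the class; for further cases it may hold less often.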